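A: Start at the hydroxamic acid of `ONC(c1nc2n(C[CH2:3][N:7]([C:5]([c:1]3[cH:4]c4c(s3)cccc4)=[O:2])[CH2:6]2)c1)=O`, molecule A. Its carbonyl carbon sits on an imidazole ring, and that ring shares an edge with a saturated ring. Walk around the saturated ring and you meet N7, held between the methylene carbons C3 and C6. N7 carries C5, which bears O2 and also C1, a carbon of the thiophene part of a benzothiophene.

B: Now `O([C:13](=O)[C@@:11]1([N:10]([C:14](C)=[O:12])[CH2:8]CC1)[CH2:9]C1CCCCC1)Cc1ccccc1`, molecule B. Start at its methyl group, which sits on C14. C14 holds O12 and N10. N10 lies in a saturated ring, flanked by the methylene C8 and by C11. C11 carries a cyclohexylmethyl group through C9 and a benzyl ester through C13.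

A: Each shows a rotation about the carbon-nitrogen bond of a tertiary amide. In both, the axis joins a carbonyl carbon to a ring nitrogen.

B: The surroundings differ, though. C5 bears an aromatic ring where C14 bears a methyl group, and N7 has methylene neighbours on both flanks, where N10 has a methylene on the one flank and a fully substituted carbon on the other.

A: The neural network potential OrbMol v2 produced energies and coordinates. Take molecule A first and follow the atoms around the axis.

B: C3 and C6 of molecule A trade places: C3 is on the side of O2 at the outset, C6 at the finish. The dihedral angle O2-C5-N7-C6 of molecule A reads 60° at the top, against about 180° at the outset and about 0° at the finish. The torsion angle O2-C5-N7-C3 of molecule A reads -62° at the top, against about -15° at the outset and about -150° at the finish. At the top C3 and C6 of molecule A straddle the carbonyl plane and lean toward O2.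

A: Now the axis and the nitrogen. C5-N7 of molecule A reads 1.45 Å at the top, against 1.37 Å at the outset and 1.37 Å at the finish. At the outset the sum of the three bond angles at N7 of molecule A is 358°, at the top about 330°, at the finish 355°.

B: Then the bonds at the carbonyl carbon. At the outset C5-O2 of molecule A is 1.22 Å, at the top 1.21 Å, at the finish 1.22 Å. At the outset C5-C1 of molecule A is 1.49 Å, at the top 1.46 Å, at the finish 1.49 Å. The group joined through C5-C1 of molecule A turns as well, and the tilt about C5-C1, counted from flat, of molecule A moves from about 50° through about 0° at the top to about 40°.

A: Over to the acetyl group of molecule B. C8 and C11 of molecule B trade places: C8 is on the side of O12 at the outset, C11 at the finish. At the outset C14-N10 of molecule B is 1.36 Å, at the top 1.45 Å, at the finish 1.38 Å.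

B: The substituents on C11 take part. A turn about C11-C9 of molecule B comes with the motion, and the group joined through C11-C13 of molecule B turns as well.

A: OrbMol v2 was built to copy ωB97M-V in def2-TZVPD. Take the energies now.

B: Barriers start from the first minimum, as gas-phase electronic energy. End minus start of molecule A is 0.3 kcal/mol, too little to call one the lower. The second minimum of molecule B sits 5.7 kcal/mol above the first.

A: For the saddle points we have a climb of 9.8 kcal/mol to the saddle point for molecule A and a climb of 15.4 kcal/mol to the saddle point for molecule B. Each barrier comes from one starting conformer only.

B: Which climb costs more?

A: From molecule A to molecule B the barrier goes up by 5.6 kcal/mol. Look again at the drawings, though: a benzothiophene and a hydroxamic acid on the one side, a cyclohexyl ring and a benzyl ester on the other.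

B: These molecules differ in more than the groups beside the axis. That leaves the search itself.

A: Each molecule has one computed transition state here, and more may exist.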